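What bonds have to be made and broken to get from one side to the other in `O=[C:5]1O[CH:4]=[C:8](O)C[O:6]1>>O=[C:5]1O[CH:4]1[C:8]1(O)C[O:6]1`?

Sorted by what happens to the bonds, this step stands with steps that start from one molecule, from a public data set, recomputed alike, in which likewise a carbon-carbon bond forms, a carbon-oxygen bond forms, a carbon-oxygen bond breaks and a carbon-carbon double bond becomes a single bond. Of a structure only the changing bonds, and which of them have an atom in common, decide on membership; 10 non-hydrogen atoms is the largest member's size.

C5-C4 and C8-O6 have to be made, C5-O6 has to be broken, and C8-C4 drops to a single bond. The reactant is a six-membered ring, a cyclic carbonate with a carbon-carbon double bond in the ring. C5 is its carbonyl carbon, bonded to the carbonyl oxygen, to O6 and to a second ring oxygen. That second ring oxygen is bonded in turn to C4, which bears one hydrogen and is doubly bonded to C8. C8 bears a hydroxyl group and a methylene group, and the methylene group is bonded to O6, which completes the ring. What is new in the product is a pair of three-membered rings, linked by C8-C4. One ring is made up of C5, C4 and the second ring oxygen, with the carbonyl group at C5. The other is made up of C8, O6 and the methylene carbon, with the hydroxyl group at C8.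

Both barriers are electronic energies in the gas phase, counted from the minimum at the reactant end of the path, on geometries from B3LYP-D3(BJ)/def2-SVP. 82.4 kcal/mol at B3LYP-D3(BJ)/def2-SVP, 81.6 kcal/mol at ωB97M-V/def2-TZVP: this step's barrier moves by -0.8 kcal/mol between the two. Its class, 125 steps computed alike, has a median of +0.1 kcal/mol for that change, with eight of ten from -1.9 kcal/mol to +3.1 kcal/mol: this step lies inside that span. A small median move, +0.1 kcal/mol: the allowance is what to mind; what carries over to a next step computed alike is the barrier at B3LYP-D3(BJ)/def2-SVP plus the class's median, with an allowance of 3.0 kcal/mol, as an estimate of the barrier at ωB97M-V/def2-TZVP: in the class itself that held for eight of ten or more of the steps. Left as it stands, this step's 82.4 kcal/mol at B3LYP-D3(BJ)/def2-SVP lies 0.8 kcal/mol from its barrier at ωB97M-V/def2-TZVP; adding the median gives 82.5 kcal/mol and leaves 0.9 kcal/mol: within the allowance; for this one step adding the median widens the miss. The 125 steps counted include this step.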